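Which bonds change in `C=[C:2]([CH:3]=[O:7])[CH:4]=O>>C=[C:2]=[CH:3][O:7][CH:4]=O`, and how far does the barrier of this step move between two kinds of calculation on one set of geometries? The bond to be made is C4-O7, and the bond to be broken is C2-C4. The steps of its class are taken from two public data sets and computed anew: those in which the same pattern of bonds between the same elements forms, breaks and changes in order. Here four bonds are concerned: one forms, one breaks and two change in order.

The reactant is a dialdehyde built around one central carbon, C2. This atom has three carbon neighbours: a terminal methylene carbon, joined to it by a double bond, and two formyl carbons, C3 and C4, each joined to it by a single bond. C3 bears one hydrogen and is doubly bonded to O7. C4 bears one hydrogen and is doubly bonded to a second oxygen, which carries no label. The two formyl groups are identical as drawn, and the labels tell them apart: O7 of one group is the atom that C4 of the other group must reach. So C4 leaves C2 and takes up O7, and the formyl group that C4 heads shifts from carbon to oxygen, with its hydrogen and its second oxygen still in place. At the saddle point the reacting atoms C2, C3, O7 and C4 form a ring of four atoms. C3-O7 drops to a single bond, and C2-C3 rises to a double bond. No hydrogen changes its place.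

The product is an allenyl formate: C2 now stands between two double bonds, one to the methylene carbon and one to C3, and O7 links C3 to the formyl carbon C4. The two structures are isomers, and neither carries a formal charge.

Gas phase, electronic energies, barriers from the minimum at the reactant end of the path; the geometries come from B3LYP-D3(BJ)/def2-SVP. 58.0 kcal/mol at B3LYP/def2-SVP, 58.5 kcal/mol at B3LYP-D3(BJ)/def2-SVP: this step's barrier moves by +0.5 kcal/mol between the two. That move has a median of +0.3 kcal/mol in its class (241 steps computed alike) and runs from -0.4 kcal/mol to +0.7 kcal/mol in eight of ten: this step lies inside that span. The class's median move, +0.3 kcal/mol, is small: what counts on a next step of this class computed alike is the allowance: the barrier at B3LYP/def2-SVP with the median added came within 0.7 kcal/mol of the barrier at B3LYP-D3(BJ)/def2-SVP in eight of ten or more of these steps. This step's own sum, 58.3 kcal/mol, misses its barrier at B3LYP-D3(BJ)/def2-SVP by 0.2 kcal/mol: within the allowance; with nothing added the two barriers lie 0.5 kcal/mol apart; this step is one of the 241 steps counted.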